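Notes to self on one ring closure, working only from the drawing. The reaction as drawn: `CC1(C(F)(F)F)CC[C:6](=[O+:5][O-:3])CC1>>CC1(C(F)(F)F)CC[C:6]2(CC1)[O:5][O:3]2`. C6 has two ring methylene groups as neighbours and carries O5, which in turn carries O3. O5 bears the formal plus charge and O3 the formal minus charge. The carbon skeleton is a six-membered ring. The ring carbon opposite C6 holds a methyl group and a trifluoromethyl group, so neither of those groups sits on a reacting atom or next to one.

The step drawn here, read from left to right, is a closure of a carbonyl oxide to a dioxirane.

Now the bookkeeping. C6-O3 forms, and C6-O5 drops to a single bond. No bond is drawn as breaking. The product has a three-membered ring of one carbon and two oxygens.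

For everything below, the charges are IAO charges and the bond orders are of Wiberg's kind, in the IAO basis, at B3LYP-D3(BJ)/def2-SVP. Open questions for the saddle point: how long is the forming bond, how far has each of the two carbon-oxygen links moved, and where between the ends does the structure lie?

The saddle point has a single imaginary frequency of 458i cm-1. The optimised geometry puts a C6-O3 distance of 2.02 Å at the transition state, and the closed ring has a C6-O3 distance of 1.40 Å at the product end of the path. For the bonding, the calculation has C6-O3 with a bond order of 0.35 at the transition state, alongside C6-O5 with a bond order of 1.35. In terms of progress, C6-O3 stands at 7% of its change in bond order. The transition state is early, and the path has a single stage.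

Next question: what do the two atoms joining up carry on the way in? The carbon end has 0.29 e on C6 at the reactant end of the path and 0.43 e on C6 at the transition state. The terminal oxygen has -0.46 e on O3 at the reactant end of the path and -0.44 e on O3 at the transition state.

That leaves the energy: how high is the climb, and where does the step end? On conventions, here the level is M06-2X/def2-TZVP//B3LYP-D3(BJ)/def2-SVP in the gas phase, energies are told in electronic energy and a barrier is measured from the minimum at the reactant end of the path, save where something else is named. The computed climb is a barrier that comes to 22.2 kcal/mol above the minimum at the reactant end of the path, in electronic energy at M06-2X/def2-TZVP//B3LYP-D3(BJ)/def2-SVP in the gas phase. The closure comes with a -27.1 kcal/mol reaction energy between the minima at the two ends of the path, in electronic energy at M06-2X/def2-TZVP//B3LYP-D3(BJ)/def2-SVP in the gas phase.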